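I start at the reactant end of the path, where the ring is closed and all its bonds stand as drawn. The step I have to think through is this: `O=[C:2]1[CH2:6][C@:4](c2ccccc2)(c2ccccc2Cl)[O:5]1>>O=[C:2]=[O:5].Clc1ccccc1[C:4](c1ccccc1)=[CH2:6]`. As drawn, from left to right, this step is a loss of carbon dioxide from a beta-lactone ([2+2] cycloreversion to an alkene).

I read the left side atom by atom. The ring as drawn has four atoms. C2 carries the exocyclic oxygen by a double bond and is bonded to C6 and O5. C6 is a methylene carbon. C4 carries a phenyl group and an ortho-chlorophenyl group, and it is bonded to C6 and O5. Four different groups stand on C4, so it is a stereocentre as drawn. On the right side C4 has three neighbours, and that stereocentre is gone.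

Now the right side. C2 and O5 leave with the exocyclic oxygen as `O=[C:2]=[O:5]`. C4 and C6 stay bonded in `[CH2:6]=[C:4](c1ccccc1)c1ccccc1Cl`, with both aryl groups still on C4. So I can write down the changes. Two bonds break: C6-C2 and C4-O5. C6-C4 rises to a double bond. O5-C2 rises to a double bond. The chlorine stays on its ring throughout.

I commit to that bookkeeping and turn to what is open. How high is the barrier? Where on the path does the transition state lie? Does the path pass through an intermediate, or does it run in one go? And do C4-O5 and C6-C2 change together or one after the other?

I need two measures to follow this. For the bonds, the bond orders are of Wiberg's kind, in the IAO basis. For the heights, unless something else is named, an energy here is an electronic energy at B3LYP-D3(BJ)/def2-SVP in the gas phase, and a barrier is counted from the minimum at the reactant end of the path.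

Now I move onto the path and keep my eye on the two ring bonds that break. 3% into the stretch of the path in which the bonds change, the electronic energy at B3LYP-D3(BJ)/def2-SVP in the gas phase stands at 8.2 kcal/mol above the minimum at the reactant end of the path; C6-C2 is 1.51 Å long (bond order 0.94), C4-O5 is 1.66 Å long (0.78).

Next I look for the top of the climb. Where does it stand? The transition state lies at 57% of the stretch of the path in which the bonds change. Judged by how far the bond changes have come, the transition state is central.

How high is that top? The calculation gives a barrier in electronic energy above the minimum at the reactant end of the path at B3LYP-D3(BJ)/def2-SVP in the gas phase that comes to 28.5 kcal/mol. Right beside it stands a barrier in electronic energy above the minimum at the reactant end of the path at ωB97M-V/def2-TZVP//B3LYP-D3(BJ)/def2-SVP in the gas phase that comes to 36.3 kcal/mol. I write both down and go on.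

Now the shape of the path. Is there a stop on the way? The path runs in one stage.

That leaves the sequence of the two breaking bonds. I take C4-O5 and C6-C2 in turn. Along the path C4-O5 changes before C6-C2. How are they spaced along the stretch? C4-O5 reaches half of its change at 36% of the stretch of the path in which the bonds change, and C6-C2 reaches half of its change at 68% of that stretch. And at the transition state itself? C4-O5 is further along than C6-C2 at the transition state.

Then I go over the top and look at the same two ring bonds again. 98% into the stretch of the path in which the bonds change, the electronic energy at B3LYP-D3(BJ)/def2-SVP in the gas phase stands at 3.3 kcal/mol above the minimum at the reactant end of the path; C6-C2 is 2.23 Å long (bond order 0.10), C4-O5 is 2.53 Å long (0.01). The point at 98% of that stretch is not the path's end: its energy stands 22.8 kcal/mol above the minimum at the product end of the path. The step as a whole carries a -19.5 kcal/mol reaction energy in electronic energy between the minima at the two ends of the path at B3LYP-D3(BJ)/def2-SVP in the gas phase.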